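Look at `N#C[C:1]#[N+:3][O-:2].CC[C:6]#[C:4]C(=O)OC>>CC[c:6]1[c:1](C#N)[n:3][o:2][c:4]1C(=O)OC`: which bonds have to be made? C1-C6 and O2-C4. The step drawn here, read from left to right, is a 1,3-dipolar cycloaddition of a nitrile oxide to an alkyne. What is each molecule? On the left you have the nitrile oxide: C1 is triple-bonded to N3, N3 carries a formal positive charge, O2 carries a formal negative charge, and a cyano group sits on C1. Its partner is the alkyne, with the triple bond C6-C4, an ethyl group on C6 and a methyl ester group on C4. Which end of the alkyne meets which end of the nitrile oxide? The drawing pairs C1 with C6, the carbon bearing the ethyl group, and O2 with C4, the carbon bearing the ester. What do you get? A ring of five atoms as drawn, running C1, N3, O2, C4, C6, with both formal charges gone. C1-N3 and C6-C4, triple bonds on the left, are ring bonds on the right, and N3-O2 is a ring bond there too. The geometries are those optimised in the gas phase, and a solvent model enters by single-point energies on them; as its zero a barrier has the separated molecules; every barrier here is an electronic energy at B3LYP-D3(BJ)/def2-SVP. In the gas phase this step's barrier is 11.3 kcal/mol; in a conductor-like polarizable continuum model of acetonitrile it is 13.1 kcal/mol, and the shift is +1.8 kcal/mol. Among the steps counted for the class, 285 in all, the same change of medium shifts the barrier by +2.0 kcal/mol in the median, and by +1.1 kcal/mol to +2.9 kcal/mol in eight of ten; this step, itself counted, lies within that span. For a further step that belongs to this class, the barrier in the gas phase plus 2.0 kcal/mol serves as the estimate of the one in the conductor-like model of acetonitrile, in most cases within 0.9 kcal/mol, the span's greatest distance from the median; the margin takes up the spread of the shift: how near a continuum model comes to a real solvent is another matter. Worked through for this step, 11.3 kcal/mol plus 2.0 kcal/mol equals 13.3 kcal/mol; the barrier computed in the conductor-like model of acetonitrile is 13.1 kcal/mol; the gap, 0.2 kcal/mol, lies inside the margin; without the 2.0 kcal/mol of the rule the gap is 1.8 kcal/mol.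

How often such an estimate holds was counted on some computed cases of the class; for further cases it may hold less often.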